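In `C[S@:7]([CH2:5][CH3:3])=[N:6]S(=O)(=O)C1CCC1>>[CH2:3]=[CH2:5].C[S:7][NH:6]S(=O)(=O)C1CCC1`, S7 carries a methyl group and an ethyl group and is doubly bound to N6, and it is drawn with a defined configuration. The ethyl group is attached through its methylene carbon C5; its terminal carbon C3 is a methyl carbon, and H3 is one of its three hydrogens. N6 bears no hydrogen in the reactant: its second substituent is a sulfonyl group, whose sulfur carries two oxo oxygens and a cyclobutyl group. That cyclobutyl group is a ring of four carbons. The reactant is a sulfilimine, drawn with no formal charge on any atom. In the reaction, H3 passes from carbon to nitrogen: H3-C3 breaks and H3-N6 forms. C5-S7 breaks in the same step, detaching the two-carbon unit from sulfur, and C3-C5 rises to a double bond. Two molecules result. One is ethene, made of C3 and C5. The other is a sulfenamide: N6 now bears the former H3, and S7 is joined to N6 by a single bond.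

A card (the numbers of one class's reactions, counted together) of this reaction's class rests on 40 reactions that we have computed ourselves; each is, as drawn, a syn elimination of a sulfilimine over five centres, the nitrogen taking the beta hydrogen, giving an alkene and a sulfenamide; without exception they start from an N-acylsulfilimine with an ethyl group or a tert-butyl group on sulfur, or an N-sulfonylsulfilimine with an ethyl group or a tert-butyl group on sulfur. A barrier counts from the minimum at the reactant end of the path; all energies are electronic, at ωB97M-V/def2-TZVP//B3LYP-D3(BJ)/def2-SVP in the gas phase. The card's median barrier is 33.9 kcal/mol, and eight of ten of its barriers lie between 30.0 kcal/mol and 35.7 kcal/mol. For a member left out, the estimate by the others' median lies 1.7 kcal/mol from its calculated barrier on the mean; it comes within two kcal/mol for 70% of the members. For this reaction the estimate, the median of the other members, is 33.7 kcal/mol. 34.1 kcal/mol is the barrier from this reaction's own calculation. The range of eight in ten of the card's barriers has this one inside it. The estimate is 0.4 kcal/mol too low; this miss is smaller than the card's mean error, 1.7 kcal/mol. At the saddle point, H3-N6 spans 1.40 Å to 1.47 Å over the card's middle eight tenths, is estimated at 1.43 Å and calculated at 1.43 Å; H3-C3 spans 1.25 Å to 1.30 Å over the card's middle eight tenths, is estimated at 1.28 Å and calculated at 1.28 Å; C5-S7 spans 2.39 Å to 2.55 Å over the card's middle eight tenths, is estimated at 2.41 Å and calculated at 2.41 Å.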